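`[CH2:2]=[CH:8][CH:4]=[CH2:1].C[C:5](C=O)=[CH2:9]`

Six carbons carry all the bond changes at the saddle point: C1, C4, C8 and C2 from the diene, C9 and C5 from its partner, arranged endo with the diene s-cis. The diene is `C=CC=C`, a plain chain of four carbons with a methylene group at each end. The partner is `[CH2:9]=[C:5](C)C=O`, whose C5 bears a methyl group and an aldehyde group, while C9 is a bare methylene end. With labels the whole step reads `[CH2:2]=[CH:8][CH:4]=[CH2:1].C[C:5](C=O)=[CH2:9]>>C[C@@:5]1(C=O)[CH2:1][CH:4]=[CH:8][CH2:2][CH2:9]1`.

Reading the drawn structures is simple bookkeeping. C2-C9 forms and C1-C5 forms. C2-C8 drops to a single bond, C4-C1 drops to a single bond, and C9-C5 drops to a single bond. C8-C4 rises to a double bond. The product `C[C@@:5]1(C=O)[CH2:1][CH:4]=[CH:8][CH2:2][CH2:9]1` is a cyclohexene, and C5 ends up with four carbon neighbours.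

That much any chemist can draw. What the drawing leaves open is the energy. How high is the climb to the saddle point, what is given back on the way to the product, and how much does the answer depend on the method named beside it? A convention is needed before any value is quoted: what follows is electronic energy at B3LYP-D3(BJ)/def2-SVP in the gas phase wherever nothing else is named, with each barrier counted from the separated molecules. All structures were optimised there, and every other method was applied as a single point on those structures.

For the geometry's own level the climb comes out as a barrier of 12.5 kcal/mol in electronic energy above the separated molecules at B3LYP-D3(BJ)/def2-SVP in the gas phase. The product side is described by a -41.5 kcal/mol reaction energy in electronic energy between the separate, relaxed molecules of the two sides at B3LYP-D3(BJ)/def2-SVP in the gas phase.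

What happens when only the basis set is exchanged? The calculation then finds a barrier of 12.0 kcal/mol in electronic energy above the separated molecules at B3LYP-D3(BJ)/6-31G(d)//B3LYP-D3(BJ)/def2-SVP in the gas phase. Against the starting value, going from B3LYP-D3(BJ)/def2-SVP to B3LYP-D3(BJ)/6-31G(d)//B3LYP-D3(BJ)/def2-SVP, in electronic energy in the gas phase, moves the barrier, counted from the separated molecules, by 0.5 kcal/mol, which counts as about the same. The ring closure here comes with a -41.3 kcal/mol reaction energy in electronic energy between the separate, relaxed molecules of the two sides at B3LYP-D3(BJ)/6-31G(d)//B3LYP-D3(BJ)/def2-SVP in the gas phase.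

Next, the original basis set is kept and the other hybrid is taken. The result is a barrier of 10.7 kcal/mol in electronic energy above the separated molecules at PBE0-D3(BJ)/def2-SVP//B3LYP-D3(BJ)/def2-SVP in the gas phase. In the comparison, going from B3LYP-D3(BJ)/def2-SVP to PBE0-D3(BJ)/def2-SVP//B3LYP-D3(BJ)/def2-SVP, in electronic energy in the gas phase, lowers the barrier, counted from the separated molecules, by 1.8 kcal/mol. The energy of reaction is quoted as a -51.9 kcal/mol reaction energy in electronic energy between the separate, relaxed molecules of the two sides at PBE0-D3(BJ)/def2-SVP//B3LYP-D3(BJ)/def2-SVP in the gas phase.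

Two methods with the triple-zeta basis remain. One of them yields a barrier of 19.9 kcal/mol in electronic energy above the separated molecules at ωB97X-D/def2-TZVP//B3LYP-D3(BJ)/def2-SVP in the gas phase, along with a -42.2 kcal/mol reaction energy in electronic energy between the separate, relaxed molecules of the two sides at ωB97X-D/def2-TZVP//B3LYP-D3(BJ)/def2-SVP in the gas phase. Set beside the geometry's own level, going from B3LYP-D3(BJ)/def2-SVP to ωB97X-D/def2-TZVP//B3LYP-D3(BJ)/def2-SVP, in electronic energy in the gas phase, raises the barrier, counted from the separated molecules, by 7.4 kcal/mol.

And the remaining one? It returns a barrier of 19.7 kcal/mol in electronic energy above the separated molecules at ωB97M-V/def2-TZVP//B3LYP-D3(BJ)/def2-SVP in the gas phase. Its value for the product side is a -43.1 kcal/mol reaction energy in electronic energy between the separate, relaxed molecules of the two sides at ωB97M-V/def2-TZVP//B3LYP-D3(BJ)/def2-SVP in the gas phase. As for the barrier, going from B3LYP-D3(BJ)/def2-SVP to ωB97M-V/def2-TZVP//B3LYP-D3(BJ)/def2-SVP, in electronic energy in the gas phase, raises the barrier, counted from the separated molecules, by 7.2 kcal/mol.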